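What happens to the barrier of the substitution `C(Sc1[c:3](c(n(nc1)C(C)(C)C)=O)[Cl:2])c1oc(nn1)-c1ccc(cc1)F.c1[c:7](cccc1)[O-:1]>>n1cc([c:3](c(n1C(C)(C)C)=O)[O:1][c:7]1ccccc1)SCc1oc(-c2ccc(F)cc2)nn1.[Cl-:2]` when the phenoxide drawn there is exchanged for the isopropoxide, `CC([O-:1])C`? The substrate is the same in both reactions, `CC(C)(n1ncc(SCc2nnc(o2)-c2ccc(cc2)F)[c:3](c1=O)[Cl:2])C`: in its six-membered ring, C3 bears Cl2 and stands between the ring carbon that carries the sulfur and the carbonyl carbon. In each reaction C3-O1 forms and C3-Cl2 breaks. Each partner carries its negative formal charge on O1, and O1 is the reacting atom that belongs to the change: in the phenoxide it is bonded to C7 of a benzene ring, in the isopropoxide to the central carbon of the isopropyl group. C3 and Cl2 lie in the unchanged substrate. Three questions stand open. How does the barrier respond? How long is each of the two reacting bonds at each transition state? What reaction energy does each member show? Barriers start from the partners' complex, in gas-phase electronic energy, unless noted. The origin of geometries and energies is OrbMol v2, which is a neural network potential. For the two members, the calculation finds that from the isopropoxide member to the phenoxide member the barrier goes up by 8.4 kcal/mol, from 1.3 kcal/mol to 9.7 kcal/mol. The exchanged group stands on O1. The bond to ask about next is C3-O1, the new bond to that atom. At the two saddle points, C3-O1 at the transition state of the isopropoxide member, 2.12 Å, is longer than that bond at the transition state of the phenoxide member, 1.88 Å. Across C3 lies the bond to the leaving chlorine, and the same question goes to C3-Cl2. In the optimised structures, C3-Cl2 at the transition state of the isopropoxide member, 1.72 Å, and that bond at the transition state of the phenoxide member, 1.74 Å, are about the same. The products carry O1 on C3, with chloride as the second product in both reactions. In the calculation, the reaction energy between the two end minima, the products staying together as one complex for the phenoxide member, -11.6 kcal/mol, is higher than that for the isopropoxide member, -40.2 kcal/mol. Each step is an attack of an anionic nucleophile on an aromatic carbon that carries a halogen. The path started from a single starting conformer. The potential stands in for ωB97M-V with def2-TZVPD. A shift fitted to DFT on steps of this kind lowered the energy of the saddle point by three tenths of a kcal/mol.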